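Question: which bonds change in this step, and what does its barrier in two kinds of calculation say for a next step of its class? In `C[C:7]1=[CH:13][CH2:5][CH2:12][CH:6]=[C:4]1c1ccco1` a methyl group sits on C7 and a furan ring, joined through the carbon next to its oxygen, sits on C4; these two carbons are neighbours in the ring. The double bonds of that ring are C7-C13 and C6-C4, with C13 bonded to C5 and C6 bonded to C12. C5 and C12 are neighbouring methylene carbons, and each bears only its two hydrogens. The partner `[CH:9]#[CH:11]` is an unsubstituted alkyne with C9 and C11 at its ends. With both partners, the reaction is `C[C:7]1=[CH:13][CH2:5][CH2:12][CH:6]=[C:4]1c1ccco1.[CH:9]#[CH:11]>>C[c:7]1[cH:13][cH:5][cH:12][cH:6][c:4]1-c1ccco1.[CH2:9]=[CH2:11]`. The step drawn here, read from left to right, is a transfer of two hydrogens from a cyclohexadiene to an alkyne, drawn as one step. H5 passes from C5 to C9 and H12 from C12 to C11: H5-C5 and C12-H12 break, while H5-C9 and H12-C11 form. New in `C[c:7]1[cH:13][cH:5][cH:12][cH:6][c:4]1-c1ccco1` is the benzene ring: C5-C12, C5-C13 and C12-C6 gain double-bond character, and C5 and C12 each bear one hydrogen. New in `[CH2:9]=[CH2:11]` is the double bond C9-C11, a triple bond in the alkyne, with one added hydrogen on each end. Counted from the separated molecules: electronic energies, gas phase, geometries from B3LYP-D3(BJ)/def2-SVP throughout. 33.7 kcal/mol at M06-2X/def2-TZVP, 34.4 kcal/mol at ωB97M-V/def2-TZVP: this step's barrier moves by +0.7 kcal/mol between the two. The median move among 46 steps of its class computed alike is 0.0 kcal/mol; between -0.4 kcal/mol and +0.6 kcal/mol fall eight of ten moves: this step lies over the upper end of that span. In the median the class hardly moves, by 0.0 kcal/mol: what matters is the allowance; the class's median added to the barrier at M06-2X/def2-TZVP estimates the barrier at ωB97M-V/def2-TZVP for a next step computed alike, 0.6 kcal/mol being the allowance: for eight of ten or more of the counted steps the allowance was enough. By themselves this step's two barriers differ by 0.7 kcal/mol; with the median added the sum reads 33.7 kcal/mol and misses by 0.7 kcal/mol: outside the allowance. This step belongs to the 46 steps counted.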